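The forecaster thought of a carbene on seeing the structures. In `[H]/[O+:6]=[C-:8]\[CH:7]=[C:9](\C)[CH:5]1N[CH2:3]1`, C8 is bonded only to O6 and to C7 and bears no hydrogen. From C8 the chain runs through C7 and C9 to C5, and C5 sits in a three-membered ring with nitrogen and the methylene carbon C3. C9 also carries the methyl group. The product is `C[C:9]1=[CH:5]N[CH2:3][C:8]([OH:6])=[CH:7]1`, a six-membered ring. Reading the two drawings side by side: C3-C8 forms, C3-C5 breaks, and the nitrogen keeps both of its carbon neighbours, C5 and C3. In the drawings C8-C7 rises to a double bond and C9-C5 rises to a double bond. In the same drawings C9-C7 drops to a single bond and C8-O6 drops to a single bond. The reacting atoms C3, C5, C9, C7 and C8 make up a ring of five atoms at the transition state.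

Now the forecast, in short. The forecaster pictured the methylene carbon sliding from one end of the allylic chain to the other while the double bond shifts along. It reasoned that the divalent carbon would be ready to accept a new bond and that the bent bond of the small ring would be weak. It argued that opening the small ring and turning the divalent carbon into an ordinary enol carbon should release a great deal of energy. The forecaster reasoned that donation from the hydroxyl oxygen would temper the carbene somewhat, so that the barrier should stay above zero yet remain small. For a step so strongly downhill it expected an early transition state. The breaking bond should then be only somewhat stretched, and the forming bond should still be long.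

Note to self on conventions before any numbers: charges are IAO charges and bond orders are Wiberg bond orders in the IAO basis, at B3LYP-D3(BJ)/def2-SVP. For the energies, what follows is electronic energy at ωB97M-V/def2-TZVP on geometries from B3LYP-D3(BJ)/def2-SVP in the gas phase wherever nothing else is named, with each barrier counted from the minimum at the reactant end of the path.

Geometry of the saddle point comes next. The calculation gives lengths of 2.29 Å for C3-C8 and 1.78 Å for C3-C5 at the transition state. For reference, the ends of the path have C3-C5 measuring 1.50 Å at the reactant end of the path and C3-C8 measuring 1.51 Å at the product end of the path. In terms of bond order the calculation gives C3-C8 with a bond order of 0.30 at the transition state and C3-C5 with a bond order of 0.62. As a single figure for the position, on average the two forming and breaking bonds stand at 32% of their change in bond order. Along the chain the calculation gives C8-C7 with a bond order of 1.39 and C9-C7 with a bond order of 1.48. The two outer bonds come out as C9-C5 with a bond order of 1.23 and C8-O6 with a bond order of 1.28. On the course of the path, the path has a single stage.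

What about charge on the carbene carbon? The calculation gives -0.04 e on C8 at the reactant end of the path and then 0.04 e on C8 at the transition state.

Then the energies. For the overall change the calculation gives a reaction energy of -69.4 kcal/mol in electronic energy between the minima at the two ends of the path at ωB97M-V/def2-TZVP//B3LYP-D3(BJ)/def2-SVP in the gas phase. For the climb the calculation gives a barrier of 40.1 kcal/mol in electronic energy above the minimum at the reactant end of the path at ωB97M-V/def2-TZVP//B3LYP-D3(BJ)/def2-SVP in the gas phase.

Verdicts, item by item. On the forming bond: the blind forecast of 2.30 Å for C3-C8 at the transition state came out 0.01 Å too long, which counts as a hit. On the breaking bond: the forecast of 2.00 Å for C3-C5 came out 0.22 Å too long. On the position of the saddle point: the blind forecast that the transition state would be early holds: this is an early transition state. On the barrier: the blind forecast of 12.0 kcal/mol for the barrier in electronic energy above the minimum at the reactant end of the path at ωB97M-V/def2-TZVP//B3LYP-D3(BJ)/def2-SVP in the gas phase came out 28.1 kcal/mol too low.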